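What can be trusted before any number arrives? Only the drawing, so begin there. In `CC(C)/[CH:3]=[S+:7]/[O-:9]` one isopropyl group sits on C3, C3 is bonded to S7, and S7 carries O9; the drawing puts a formal positive charge on S7 and a formal negative charge on O9. In `CC(C)[C:2]#[CH:6]` a second isopropyl group sits on the alkyne carbon C2, while its neighbour C6 bears a hydrogen. The two ends that must find new partners are C3 and O9, and the alkyne offers them C2 and C6.

That leaves exactly two ways of pairing them. The path named substituted carbon at carbon runs as `CC(C)/[CH:3]=[S+:7]/[O-:9].CC(C)[C:2]#[CH:6]>>CC(C)[C@@H:3]1[S:7][O:9][CH:6]=[C:2]1C(C)C`: C3-C2 forms and O9-C6 forms. The path named substituted carbon at oxygen runs as `CC(C)/[CH:3]=[S+:7]/[O-:9].CC(C)[C:2]#[CH:6]>>CC(C)[C@@H:3]1[S:7][O:9][C:2](C(C)C)=[CH:6]1`: here C3-C6 forms and O9-C2 forms. Each product is a five-membered ring of S7, O9, C3 and the two alkyne carbons. In `CC(C)[C:2]1=[CH:6][O:9][S:7][C@H:3]1C(C)C` the two isopropyl groups stand on the neighbouring ring atoms C3 and C2; in `CC(C)[C:2]1=[CH:6][C@H:3](C(C)C)[S:7][O:9]1` the ring atom C6 lies between them. On both paths C3-S7 drops to a single bond, and C2-C6 drops from a triple to a double bond.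

Does the drawing choose between them? It holds atoms and charges, and the choice needs two barriers. The forecaster argued from orbitals and from the size of the groups. The forecaster reasoned that C3 would be the electron-poor end of the first molecule. The forecaster thought that an alkyl-substituted alkyne should have its larger orbital lobes on the terminal C6. It reasoned that the best orbital match would therefore pair C3 with C6 and leave C2 to O9. It pictured the two isopropyl groups pressing on each other across a forming C3-C2 bond, and it expected the other pairing to spare them that. The forecaster expected that the substituted carbon at oxygen path would have the lower barrier, and it expected a clear gap between the two barriers.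

Energies are given in electronic energy at ωB97M-V/def2-TZVP//B3LYP-D3(BJ)/def2-SVP in the gas phase, unless something else is named, and a barrier is counted from the separated molecules. On the order of the two paths, the blind forecast that the substituted carbon at oxygen path would have the lower barrier holds: the barrier in electronic energy above the separated molecules at ωB97M-V/def2-TZVP//B3LYP-D3(BJ)/def2-SVP in the gas phase on the substituted carbon at oxygen path, 19.9 kcal/mol, is lower than that on the substituted carbon at carbon path, 23.3 kcal/mol. The blind forecast of 2.5 kcal/mol for the gap by which the substituted carbon at oxygen path would lie below the other, both barriers taken in electronic energy above the separated molecules at ωB97M-V/def2-TZVP//B3LYP-D3(BJ)/def2-SVP in the gas phase, came out 0.9 kcal/mol too small, which counts as a hit.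

How wide is the gap, stated by itself? The barrier in electronic energy above the separated molecules at ωB97M-V/def2-TZVP//B3LYP-D3(BJ)/def2-SVP in the gas phase of the substituted carbon at carbon path lies 3.4 kcal/mol above that of the substituted carbon at oxygen path. Which path does the calculation favour? The substituted carbon at oxygen path is favoured over the substituted carbon at carbon path, of the paths computed.

A barrier is one number for a whole structure. What do the saddle points themselves look like? At both transition states the reacting atoms form a ring of five atoms. Lengths are the next thing to ask for. One optimised structure shows lengths of 2.27 Å for C3-C2 and 2.12 Å for O9-C6 at the transition state of the substituted carbon at carbon path. The other shows lengths of 2.13 Å for C3-C6 and 2.33 Å for O9-C2 at the transition state of the substituted carbon at oxygen path.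

How far have these bonds come? For that question, by bond order is meant the Wiberg bond order in the IAO basis, at B3LYP-D3(BJ)/def2-SVP. The mean share of their change in bond order that the two forming bonds have made at the transition state of the substituted carbon at oxygen path, 30%, and that at the transition state of the substituted carbon at carbon path, 31%, are about the same. Placed on the path as a whole, the transition state is early in both paths.

Next comes the question of balance between the two forming bonds on each path. The synchronicity at the transition state of the substituted carbon at oxygen path, 0.74, is smaller than that at the transition state of the substituted carbon at carbon path, 0.92. At the transition state of the substituted carbon at carbon path, C3-C2 and O9-C6 are about equally far along.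

The products still need a number of their own. The reaction energy in electronic energy between the separate, relaxed molecules of the two sides at ωB97M-V/def2-TZVP//B3LYP-D3(BJ)/def2-SVP in the gas phase on the substituted carbon at oxygen path, -55.0 kcal/mol, is lower than that on the substituted carbon at carbon path, -51.6 kcal/mol.

A sceptic's remaining question concerns the method: what does the level used for the geometry give for the same two barriers? The barrier in electronic energy above the separated molecules at B3LYP-D3(BJ)/def2-SVP in the gas phase on the substituted carbon at carbon path, 12.6 kcal/mol, is higher than that on the substituted carbon at oxygen path, 8.9 kcal/mol.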